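The forecaster thought of a very strong electrophile and a strong base on seeing the structures. The step is drawn as `[C@H](/C=C(/c1oc(=O)c(C)c(OC)c1)C)(C)[OH:2].c1[n+:1](ccc(c1)N1CCCC1)[C:3](C(C)C)=O.O=[C:8](C)[O-:5]>>c1c(/C(=C/[C@@H](C)[O:2][C:3](C(C)C)=O)C)oc(c(C)c1OC)=O.[OH:5][C:8](C)=O.c1[n:1]ccc(c1)N1CCCC1`. Across the arrow, O2-C3 and H2-O5 form, and C3-N1 and O2-H2 break. N1 carries the positive charge of the isobutyryl pyrrolidinopyridinium, O5 carries the negative charge of the acetate, and H2 sits on O2 of the substrate. As drawn, the step is an acyl transfer from an acyl pyridinium ion to an alcohol, with a carboxylate taking the proton.

The forecaster reasoned that the charged partners would lie together as an ion pair held by charge attraction. It reasoned that the barrier would be counted from a strongly stabilized minimum. The forecaster argued that the carbonyl carbon C3 would be very electrophilic and that acetate would be a strong base in the gas phase. It expected the pyrrolidino group to stabilize the cation and to temper that electrophilicity somewhat. The forecaster expected the branched isobutyryl group and the secondary alcohol to add some hindrance at C3. It reasoned that neutralizing the charges would supply a strong driving force. The forecaster concluded with a single value for the barrier from these points.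

The forecaster pictured the transition state as a tetrahedral adduct in formation. It reasoned that the alcohol oxygen would become nucleophilic enough only once its proton had shifted substantially toward acetate. It expected H2-O5 to lie close to a normal hydroxyl bond in length. The forecaster expected O2-C3 to be clearly longer than a normal single bond and substantially developed. It reasoned that a strongly electrophilic carbon and a leaving group departing in the same or a closely following motion would allow this.

Both energies and geometries were obtained with a neural network potential, OrbMol v2. The potential approximates ωB97M-V with def2-TZVPD. A small network taught on like steps at the potential's target DFT level adjusted the electronic energies and left the geometries unchanged. Numbers mean gas-phase electronic energy, measured from the reactant-side minimum; in that minimum the molecules form a single complex. The computation finds a 9.6 kcal/mol barrier, and the blind forecast of 9.0 kcal/mol for the barrier was 0.6 kcal/mol too low. For the whole step there is a reaction energy that comes to -17.2 kcal/mol, between the minima at either end, the products lying together as one complex. The start is one located arrangement of the partners, in one conformer, which need not be the lowest.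

The geometry of the two bonds that break can be taken up now. The hydroxyl bond of the substrate appears with O2-H2 at 1.02 Å at the start of the path and O2-H2 measuring 1.22 Å at the saddle. The bond from the acyl carbon to the ring nitrogen appears with a C3-N1 distance of 1.48 Å at the path's reactant end and C3-N1 measuring 1.51 Å at the transition state. Bond orders are of Wiberg's kind, taken from GFN2-xTB. For these same two bonds, the saddle point carries a C3-N1 bond order of 0.86 at the transition state and an O2-H2 bond order of 0.39. Within the acetate, the optimised structure shows a C8-O5 bond order of 1.25. The two forming bonds appear there with an O2-C3 bond order of 0.21 and an H2-O5 bond order of 0.45.

The ester linkage remains to be measured, and the calculation returns O2-C3 at 1.36 Å in the path's last minimum. The same bond shows O2-C3 measuring 2.17 Å in the transition structure, and the forecast of 1.72 Å for O2-C3 turned out 0.45 Å too short. The bond that the proton makes to the acetate oxygen gives H2-O5 at 0.97 Å in the path's last minimum. Its counterpart at the saddle point is H2-O5 measuring 1.18 Å at the transition state, and the forecast of 1.12 Å for H2-O5 was 0.06 Å too short. Zero-point energy is not part of the electronic energies, and a hydrogen moves in this step. At the end of this path the pyridine has left the carbon; a shallow tetrahedral adduct on the way is not ruled out at the reference level.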